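`COC(=O)C[C:9]1=[C:3](Cl)[CH2:1][O:7][C:6](=O)[CH2:2]1`

Chlorine sits on C3, and a methylene carrying the methyl ester group sits on C9, in the reactant of `COC(=O)C[C:9]1=[C:3](Cl)[CH2:1][O:7][C:6](=O)[CH2:2]1>>COC(=O)C[C:9]([C:3](Cl)=[CH2:1])=[CH2:2].O=[C:6]=[O:7]`. The reactant holds a six-membered ring. C3 and C9 share the ring double bond. C6 is a carbonyl carbon bonded to the ring oxygen O7, and O7 is bonded to the methylene carbon C1. The other ring methylene, C2, stands between C6 and C9.

Which bonds change on the way to the products? C2-C6 breaks and C1-O7 breaks. C2-C9 rises to a double bond, C3-C1 rises to a double bond, and O7-C6 rises to a double bond. C9-C3 drops to a single bond. C6, O7 and the carbonyl oxygen end up as carbon dioxide, `O=C=O`. The remaining atoms form `[CH2:1]=[C:3](Cl)[C:9](=[CH2:2])CC(=O)OC`, with chlorine still on C3. The step drawn here, read from left to right, is a retro-hetero-Diels-Alder loss of carbon dioxide from a 3,6-dihydro-2-pyranone to a diene.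

How high is the saddle point between these two ends? For every energy here, barriers are counted from the reactant at its lowest located minimum; unless something else is named they are given in electronic energy, in the gas phase, at ωB97M-V/def2-TZVP//B3LYP-D3(BJ)/def2-SVP. The calculation arrives at a barrier of 47.2 kcal/mol in electronic energy above the reactant at its lowest located minimum at ωB97M-V/def2-TZVP//B3LYP-D3(BJ)/def2-SVP in the gas phase.

From where is that climb counted? The path has a minimum of its own at the reactant end, and this gives a second starting point. The same saddle point carries a barrier of 45.8 kcal/mol in electronic energy above the minimum at the reactant end of the path at ωB97M-V/def2-TZVP//B3LYP-D3(BJ)/def2-SVP in the gas phase.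

What does the level of theory do while the geometries stay fixed? The barrier in electronic energy above the reactant at its lowest located minimum in the gas phase, always with the saddle point and the minima on both sides as optimised at B3LYP-D3(BJ)/def2-SVP, comes to 41.1 kcal/mol at B3LYP-D3(BJ)/def2-SVP, 39.0 kcal/mol at B3LYP-D3(BJ)/def2-TZVP, 47.0 kcal/mol at PBE0-D3(BJ)/def2-SVP, 49.5 kcal/mol at ωB97X-D/def2-SVP and 47.2 kcal/mol at ωB97M-V/def2-TZVP. Each of these can be set against the level at which the structures were optimised. On that comparison, going from B3LYP-D3(BJ)/def2-SVP to B3LYP-D3(BJ)/def2-TZVP//B3LYP-D3(BJ)/def2-SVP, in electronic energy in the gas phase, lowers the barrier, counted from the reactant at its lowest located minimum, by 2.1 kcal/mol. Next, going from B3LYP-D3(BJ)/def2-SVP to PBE0-D3(BJ)/def2-SVP//B3LYP-D3(BJ)/def2-SVP, in electronic energy in the gas phase, raises the barrier, counted from the reactant at its lowest located minimum, by 5.9 kcal/mol. The remaining hybrid in the series completes the comparison: going from B3LYP-D3(BJ)/def2-SVP to ωB97X-D/def2-SVP//B3LYP-D3(BJ)/def2-SVP, in electronic energy in the gas phase, raises the barrier, counted from the reactant at its lowest located minimum, by 8.3 kcal/mol.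

What does a surrounding continuum do to the barrier? Two media and two models make four cases. For the first medium, going from the gas phase to a conductor-like polarizable continuum model of acetonitrile at B3LYP-D3(BJ)/def2-SVP, in electronic energy, lowers the barrier, counted from the reactant at its lowest located minimum, by 2.5 kcal/mol, and going from the gas phase to the SMD (solvation model based on density) continuum model of acetonitrile at B3LYP-D3(BJ)/def2-SVP, in electronic energy, lowers the barrier, counted from the reactant at its lowest located minimum, by 2.2 kcal/mol. For the second medium, going from the gas phase to a conductor-like polarizable continuum model of toluene at B3LYP-D3(BJ)/def2-SVP, in electronic energy, lowers the barrier, counted from the reactant at its lowest located minimum, by 1.3 kcal/mol, and going from the gas phase to the SMD (solvation model based on density) continuum model of toluene at B3LYP-D3(BJ)/def2-SVP, in electronic energy, moves the barrier, counted from the reactant at its lowest located minimum, by 0.8 kcal/mol, which counts as about the same.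

Where does the step lead once the carbon dioxide has left?

The path has a reaction energy in electronic energy between the minima at the two ends of the path at B3LYP-D3(BJ)/def2-SVP in the gas phase that comes to -1.8 kcal/mol. The step has a reaction energy in electronic energy between the minima at the two ends of the path at ωB97M-V/def2-TZVP//B3LYP-D3(BJ)/def2-SVP in the gas phase that comes to -1.4 kcal/mol.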